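The ring of atoms in which the bonds change is assembled from two molecules: `C[N-:8][N+:3]#[C:9]C(F)(F)F.c1coc([CH:2]=[O:1])n1>>C[N:8]1[N:3]=[C:9](C(F)(F)F)[O:1][C@@H:2]1c1ncco1`. The step drawn here, read from left to right, is a 1,3-dipolar cycloaddition of a nitrile imine to a carbonyl group.

At the saddle point the reacting atoms form a ring of five: N8, N3 and C9 from the nitrile imine, O1 and C2 from the aldehyde.

The nitrile imine, `C[N-:8][N+:3]#[C:9]C(F)(F)F`, offers a chain of three reacting atoms. N8, at one end, carries a methyl group and the formal negative charge. N3, in the middle, carries the formal positive charge and is bonded only to N8 and C9. C9, at the other end, carries a trifluoromethyl group, and C9-N3 is drawn as a triple bond.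

The other molecule, `[O:1]=[CH:2]c1ncco1`, offers its carbonyl group. The carbonyl carbon C2 carries one hydrogen and an oxazole ring, attached through the ring carbon that stands between the ring oxygen and the ring nitrogen. O1 is the carbonyl oxygen, and O1-C2 is drawn as a double bond. The neighbours of the reacting atoms are thus the carbon of the trifluoromethyl group at C9, the methyl carbon at N8, and the oxazole carbon and the hydrogen at C2.

Two bonds form in this step. C9-O1 joins the carbon end of the chain to the carbonyl oxygen, and N8-C2 joins the nitrogen end to the carbonyl carbon. These two new bonds close the ring of the product, `C[N:8]1[N:3]=[C:9](C(F)(F)F)[O:1][C@@H:2]1c1ncco1`. In that structure O1-C2 has dropped to a single bond, and C9-N3 is drawn as a double bond. N8-N3 is drawn as a single bond on both sides of the arrow. The formal charges of the nitrile imine are gone from the product.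

Each group stays on the atom that bore it: the methyl group on N8, the trifluoromethyl group on C9, the oxazole ring on C2. C2 now bears four different substituents, namely O1, N8, the oxazole ring and the hydrogen, and the product is drawn with one defined configuration at that carbon.

Counted from the complex of the two partners, the energies are electronic, at B3LYP-D3(BJ)/def2-SVP in the gas phase; how far a bond has come is measured by the share made of its change in Wiberg bond order from end to end of the path. This step's barrier is 10.0 kcal/mol and its reaction energy -42.9 kcal/mol. The saddle point has C9-O1 at 2.07 Å (bond order 0.26) and N8-C2 at 2.20 Å (bond order 0.27). The 54 steps of its class, computed alike, have a median of 26% for how far the two forming bonds have come at the saddle point, and eight of ten lie between 25% and 29%; here it is 27% on the mean: this step lies inside that span. Of these steps the half with a reaction energy of -42.9 kcal/mol or under has its saddle points at a median of 26%, the other half at 27%: within a point of each other: in this class the two halves do not part; this step is of the more downhill half. Its class beside two others computed alike, in the order of their median reaction energies; each gives that median and the median of how far the bonds have come at the saddle points: this step's own class, 54 steps: -42.9 kcal/mol, 26%; 62 steps of the kind a 1,3-dipolar cycloaddition of a nitrone to an imine: -12.4 kcal/mol, 44%; 701 steps of the kind an electrocyclic ring opening of a cyclobutenone to a vinylketene: -1.1 kcal/mol, 59%. Within 3 points of the median of this step's class: there lie eight of ten or more of its steps, and so much a next step of the class has to allow for. This step's reaction energy is better taken from ωB97M-V/def2-TZVP, which on the same geometries gives -53.0 kcal/mol. At ωB97M-V/def2-TZVP the median reaction energy for this step's class would be about -51 kcal/mol in place of -42.9 kcal/mol.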